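`CO[NH:4][CH:3]=[C:5](C)C.[CH2:1]=[CH2:8]`

Look first at the ring of six atoms at the saddle point of this step, H4, N4, C3, C5, C8 and C1, and then read the reaction: `CO[NH:4][CH:3]=[C:5](C)C.[CH2:1]=[CH2:8]>>CO/[N:4]=[CH:3]\[C:5](C)(C)[CH2:8][CH3:1]`. What do you have on the left? N4 carries a methoxy group and H4, and it is joined to C3. C3 is double-bonded to C5, which carries two methyl groups. The other molecule is just C1 and C8, joined by a double bond.

What has to change? C5-C8 forms. C1-H4 forms. N4-H4 breaks. C3-N4 rises to a double bond. C5-C3 drops to a single bond. C8-C1 drops to a single bond. So H4 passes from N4 to C1, and C5 ends up holding its two methyl groups and a new ethyl group.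

The saddle point and the minima on both sides were optimised at B3LYP-D3(BJ)/def2-SVP in the gas phase, and every other level here is a single point on those geometries. Two questions are open for you. How high is the barrier of this step, and how far does the number differ from level to level?

Barriers are counted from the separated molecules; unless something else is named they are given in electronic energy, in the gas phase, at B3LYP-D3(BJ)/def2-SVP. The calculation puts this step at a 22.9 kcal/mol barrier in electronic energy above the separated molecules at B3LYP-D3(BJ)/def2-SVP in the gas phase.

Now keep the structures fixed and change the level. Begin with a single point that leaves the dispersion term out: it comes to a 30.6 kcal/mol barrier in electronic energy above the separated molecules at B3LYP/def2-SVP//B3LYP-D3(BJ)/def2-SVP in the gas phase. Next comes a 29.8 kcal/mol barrier in electronic energy above the separated molecules at M06-2X/def2-TZVP//B3LYP-D3(BJ)/def2-SVP in the gas phase. The remaining single point brings a 30.8 kcal/mol barrier in electronic energy above the separated molecules at ωB97M-V/def2-TZVP//B3LYP-D3(BJ)/def2-SVP in the gas phase.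

What are the shifts, level by level? Take the dispersion term to start with: at B3LYP-D3(BJ)/def2-SVP, in electronic energy, the D3(BJ) dispersion term lowers the barrier, counted from the separated molecules, by 7.7 kcal/mol. And the two remaining levels? Set against B3LYP-D3(BJ)/def2-SVP, M06-2X/def2-TZVP//B3LYP-D3(BJ)/def2-SVP raises the barrier, counted from the separated molecules, by 6.9 kcal/mol, both in electronic energy in the gas phase. For the other one, set against B3LYP-D3(BJ)/def2-SVP, ωB97M-V/def2-TZVP//B3LYP-D3(BJ)/def2-SVP raises the barrier, counted from the separated molecules, by 7.9 kcal/mol, both in electronic energy in the gas phase.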